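`CC[C@@:6]1(c2ccccc2OC)[CH2:3][C:1](=O)[O:8]1`

Trust only the drawing at first. C6 carries an ethyl group and a benzene ring with a methoxy group ortho to the point of attachment. C3 is a methylene group joined to both C6 and C1. C1 bears the carbonyl oxygen, and O8 links C1 back to C6. The ring of the reactant has four atoms. The step as drawn is `CC[C@@:6]1(c2ccccc2OC)[CH2:3][C:1](=O)[O:8]1>>CC[C:6](c1ccccc1OC)=[CH2:3].O=[C:1]=[O:8]`. The step drawn here, read from left to right, is a loss of carbon dioxide from a beta-lactone ([2+2] cycloreversion to an alkene). Two bonds break, C3-C1 and C6-O8. C3-C6 rises to a double bond in the alkene, and O8-C1 rises to a double bond in the carbon dioxide. Every claim about these bonds needs a yardstick, and the bond orders are of Wiberg's kind, in the IAO basis.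

From the structures one would expect C6-O8 to stretch substantially before C3-C1 begins to lengthen. The forecaster reasoned that positive character on C6 would be stabilized by its tertiary benzylic position and by the methoxy-bearing ring. It reasoned that negative character would sit on the carboxylate-like oxygen. The forecaster pictured one saddle point on a path of two recognizable stages. It expected that saddle point to sit in the middle of the path. The forecaster thought the substitution at C6 and the donor on the ring should lower the barrier, and it guessed a figure for it.

Now to the calculation. For all that comes next, the level is B3LYP-D3(BJ)/def2-SVP in the gas phase and the energies are given in electronic energy, unless something else is named; a barrier is counted from the minimum at the reactant end of the path.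

What do C6-O8 and C3-C1 look like on the climb? 50% into the stretch of the path in which the bonds change, the electronic energy at B3LYP-D3(BJ)/def2-SVP in the gas phase stands at 26.4 kcal/mol above the minimum at the reactant end of the path; C3-C1 is 1.63 Å long (bond order 0.77), C6-O8 is 2.28 Å long (0.20). Where, then, is the saddle point? The transition state lies at 54% of the stretch of the path in which the bonds change. The blind forecast that the transition state would be central holds: judged by how far the bond changes have come, the transition state is central. At that saddle point, which of the two bonds has moved on? At the transition state, C6-O8 is further along than C3-C1.

How high is that saddle point? The calculation assigns it a barrier in electronic energy above the minimum at the reactant end of the path at B3LYP-D3(BJ)/def2-SVP in the gas phase that comes to 26.7 kcal/mol. Beside it stands a barrier in electronic energy above the minimum at the reactant end of the path at ωB97M-V/def2-TZVP//B3LYP-D3(BJ)/def2-SVP in the gas phase that comes to 34.1 kcal/mol. Turning to the height, the blind forecast of 31.0 kcal/mol for the barrier in electronic energy above the minimum at the reactant end of the path at B3LYP-D3(BJ)/def2-SVP in the gas phase was 4.3 kcal/mol too high.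

Do C6-O8 and C3-C1 change together or one after the other? C6-O8 reaches half of its change at 34% of the stretch of the path in which the bonds change, while C3-C1 reaches half of its change at 66% of that stretch. The blind forecast that C6-O8 would change before C3-C1 along the path holds: along the path C6-O8 changes before C3-C1. And the shape of the path: the forecast that the path would run in two stages does not hold: the path runs in one stage.

Past the saddle point, what remains of C3-C1? 76% into the stretch of the path in which the bonds change, the electronic energy at B3LYP-D3(BJ)/def2-SVP in the gas phase stands at 17.4 kcal/mol above the minimum at the reactant end of the path; C3-C1 is 1.94 Å long (bond order 0.32), C6-O8 is 2.47 Å long (0.03). The point at 76% of that stretch is not the path's end: its energy stands 30.9 kcal/mol above the minimum at the product end of the path. The calculation gives a -13.5 kcal/mol reaction energy in electronic energy between the minima at the two ends of the path at B3LYP-D3(BJ)/def2-SVP in the gas phase.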